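`CC[N+:9](=[CH2:5])[O-:7].CO[CH:6]=[CH2:2]>>CC[N:9]1[CH2:5][C@H:6](OC)[CH2:2][O:7]1`

`c1ccc([N+:9](=[CH2:5])[O-:7])cc1.CO[CH:6]=[CH2:2]>>CO[C@H:6]1[CH2:5][N:9](c2ccccc2)[O:7][CH2:2]1`

The pair shown is made of two reactions of a single class: each time, from left to right as drawn, a 1,3-dipolar cycloaddition of a nitrone to an alkene.

Both reactions have the same alkene partner, with a methoxy group on C6 and C2 as its methylene end, and both nitrones carry C5 and O7 on N9. On the left-hand side of the ethyl member and of the phenyl member stand two separate molecules, the nitrone and the alkene. On the right-hand side of each stands one molecule, built around a ring of five atoms in the order N9, C5, C6, C2, O7. The right-hand side has two bonds that the left-hand side lacks: C5-C6 and O7-C2. The C5-N9 bond, drawn double on the left, drops to a single bond on the right, and so does the C6-C2 bond. The formal plus charge on N9 and the formal minus charge on O7 are gone on the right. The one group changed is the group on N9: ethyl in the ethyl member, phenyl in the phenyl member. On each side it sits directly on N9, an atom whose bonds change. On the right-hand side N9 is a ring nitrogen, which puts the group next to C5 and O7 and further off from C6 and C2.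

The four numbers rest on the structures optimised in the gas phase; both reaction energies are defined alike: the difference between the separate, relaxed molecules of the two sides, with the left-hand side subtracted; two reaction energies within 1.0 kcal/mol of each other are too close to call; otherwise the more negative one is named as the lower; only the medium changes; the reaction energies stay electronic and at B3LYP-D3(BJ)/def2-SVP. The reaction energies in the gas phase are -25.8 kcal/mol (the ethyl member) and -31.3 kcal/mol (the phenyl member); the phenyl member's reaction energy is the lower of the two, by 5.5 kcal/mol. Taken in a conductor-like polarizable continuum model of acetonitrile, the reaction energy is -22.8 kcal/mol in the ethyl member's case and -29.6 kcal/mol in the phenyl member's; the phenyl member's reaction energy is the lower of the two, by 6.8 kcal/mol. The phenyl member's reaction energy less the ethyl member's equals the energy of an exchange on paper, in which the phenyl member's reaction runs forwards and the ethyl member's backwards. As the medium changes, the ethyl member's reaction energy shifts by +3.0 kcal/mol, the phenyl member's by +1.7 kcal/mol; the difference was -5.5 kcal/mol and becomes -6.8 kcal/mol: a change of 1.3 kcal/mol. Within the class (542 counted pairs from 654 reactions), signs aside, the median is 4.0 kcal/mol for a reaction energy's shift and 0.7 kcal/mol for a difference's change, and 1.4 kcal/mol bounds the change in eight pairs out of ten; a lower member is named in the gas phase in 389 pairs; in the conductor-like model of acetonitrile that member stays lower in 333, gives way in none, and the call is too close in 56; the pairs counted for the class include this pair. In the case of one more pair from this class, take the difference in the conductor-like model of acetonitrile to be its value in the gas phase: within 1.4 kcal/mol of that value eight times out of ten; in 333 of the 389 ranked pairs the lower member stays the same; for a single reaction energy the median shift is 4.0 kcal/mol: at least twice a difference's 0.7 kcal/mol; agreement between the two settings is counted; the accuracy of the continuum model is a separate matter. Held against that rule, this pair's difference changes by 1.3 kcal/mol, within the rule's 1.4 kcal/mol; the phenyl member stays the lower member, in the gas phase and in the conductor-like model of acetonitrile.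

How often such an estimate holds was counted on some computed cases of the class; for further cases it may hold less often.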